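`N#Cc1cccc([C:7]#[N+:2][O-:6])c1.C/[CH:5]=[CH:3]\C=O`

Five atoms make up the ring in which the bonds change: C7, N2 and O6 in a chain on one partner, C5 and C3 side by side on the other. The reaction as drawn is `N#Cc1cccc([C:7]#[N+:2][O-:6])c1.C/[CH:5]=[CH:3]\C=O>>C[C@@H:5]1[C:7](c2cccc(C#N)c2)=[N:2][O:6][C@@H:3]1C=O`. The step drawn here, read from left to right, is a 1,3-dipolar cycloaddition of a nitrile oxide to an alkene.

The left partner, `N#Cc1cccc([C:7]#[N+:2][O-:6])c1`, carries the chain of C7, N2 and O6 on a benzene ring that also bears a cyano group. C7 is joined to N2 by a triple bond, N2 holds a formal plus charge and O6 a formal minus charge. The right partner, `C/[CH:5]=[CH:3]\C=O`, has the double bond C5-C3, with a methyl group on C5 and an aldehyde group on C3. Two bonds form, C7-C5 and O6-C3, and they close the five atoms into a ring. C5-C3 drops to a single bond. C7-N2 is drawn triple on the left and double on the right, in `C[C@@H:5]1[C:7](c2cccc(C#N)c2)=[N:2][O:6][C@@H:3]1C=O`. The new ring holds C7, N2, O6, C3 and C5 in that order, with O6 bonded to N2 and C3, and C5 bonded to C3 and C7. The methyl group and the aldehyde group sit on neighbouring ring carbons, C5 and C3, and the benzene ring with its cyano group stays on C7.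

The calculation follows these atoms along the path. The level is B3LYP-D3(BJ)/def2-SVP in the gas phase, the energies are given in electronic energy and a barrier is counted from the complex of the two partners, unless something else is named. Bond orders are Wiberg bond orders in the IAO basis. The path runs in one stage.

The two bonds to watch are C7-C5 and O6-C3. At 26% of the stretch of the path in which the bonds change, the electronic energy at B3LYP-D3(BJ)/def2-SVP in the gas phase is 16.5 kcal/mol above the complex of the two partners, with C7-C5 at 2.23 Å (bond order 0.25), O6-C3 at 2.44 Å (0.14).

Where does the transition state lie? The transition state is reached at 33% of the stretch of the path in which the bonds change. How high does it stand? The climb comes out as a barrier of 16.9 kcal/mol above the complex of the two partners, in electronic energy at B3LYP-D3(BJ)/def2-SVP in the gas phase, next to a barrier of 19.9 kcal/mol above the complex of the two partners, in electronic energy at ωB97M-V/def2-TZVP//B3LYP-D3(BJ)/def2-SVP in the gas phase.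

Do C7-C5 and O6-C3 change together or one after the other? Along the path C7-C5 changes before O6-C3. Where along the stretch does each of them reach the midpoint of its change? C7-C5 reaches half of its change at 42% of the stretch of the path in which the bonds change, and O6-C3 reaches half of its change at 60% of that stretch. How far along their change do the two forming bonds stand at the transition state? At the transition state the two forming bonds stand, on average, at 27% of their change in bond order; under 40% counts as early and over 60% as late, so it is early; the per cent of the stretch measures something else, the place on the way.

On the other side of the transition state, look again at C7-C5 and O6-C3. At 50% of the stretch of the path in which the bonds change, the electronic energy at B3LYP-D3(BJ)/def2-SVP in the gas phase is 12.6 kcal/mol above the complex of the two partners, with C7-C5 at 1.91 Å (bond order 0.62), O6-C3 at 2.23 Å (0.36). From the point at 50% of that stretch the energy has 41.4 kcal/mol yet to fall to the minimum at the product end of the path. The calculation gives a reaction energy of -28.8 kcal/mol between the minima at the two ends of the path, in electronic energy at B3LYP-D3(BJ)/def2-SVP in the gas phase. B3LYP-D3(BJ)/def2-SVP puts this step's reaction energy too high: on the same geometries ωB97M-V/def2-TZVP gives -40.0 kcal/mol.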